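Student: For `C[C:7]([CH3:5])=[C:10](C)[CH-:3][N+:8]#[C:2]c1ccncc1>>C[C:7](=[CH2:5])/[C:10](C)=[CH:3]\[N:8]=[CH:2]\c1ccncc1`, which number do I quote as the barrier?

Tutor: H5-C5 has to break and H5-C2 has to form, so H5 moves from the methyl carbon C5 to C2, the carbon that carries the ring. Along the chain between them, C5-C7 rises to a double bond, C7-C10 drops to a single bond, C10-C3 rises to a double bond and N8-C2 drops from a triple to a double bond. The reactant carries a formal negative charge on C3 and a formal positive charge on N8, and the product as drawn carries no formal charges. As drawn, from left to right, this step is a [1,6] shift of hydrogen from a methyl group, cis to the dipole on the far carbon of the vinyl group, to the nitrile carbon of a C-vinyl nitrile ylide, giving a 2-azatriene.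

Now your question. How high is the saddle point between these two structures, and does its height stay the same from one kind of energy to the next?

What follows is electronic energy at ωB97M-V/def2-TZVP on geometries from B3LYP-D3(BJ)/def2-SVP in the gas phase, with each barrier counted from the reactant at its lowest located minimum, wherever nothing else is named. On that footing the step faces a 14.2 kcal/mol barrier above the reactant at its lowest located minimum, in electronic energy at ωB97M-V/def2-TZVP//B3LYP-D3(BJ)/def2-SVP in the gas phase.

Now go through the other kinds of energy, one term at a time. Next comes a 12.1 kcal/mol barrier above the reactant at its lowest located minimum, in electronic energy with zero-point energy at ωB97M-V/def2-TZVP//B3LYP-D3(BJ)/def2-SVP in the gas phase. After that comes an 11.0 kcal/mol barrier above the reactant at its lowest located minimum, in enthalpy at ωB97M-V/def2-TZVP//B3LYP-D3(BJ)/def2-SVP in the gas phase. The corrections can also be read as shifts. The barrier, counted from the reactant at its lowest located minimum, falls by 3.2 kcal/mol when enthalpy takes the place of electronic energy at B3LYP-D3(BJ)/def2-SVP in the gas phase.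

The third term brings a 15.6 kcal/mol barrier above the reactant at its lowest located minimum, in free energy (harmonic, 1 atm) at ωB97M-V/def2-TZVP//B3LYP-D3(BJ)/def2-SVP in the gas phase. The calculation also offers a 14.1 kcal/mol barrier above the reactant at its lowest located minimum, in free energy (low modes after Grimme, 1 atm) at ωB97M-V/def2-TZVP//B3LYP-D3(BJ)/def2-SVP in the gas phase. The barrier, counted from the reactant at its lowest located minimum, moves by 0.1 kcal/mol when free energy (low modes after Grimme, 1 atm) takes the place of electronic energy at B3LYP-D3(BJ)/def2-SVP in the gas phase: the two values count as about the same.

A standard state fixes the reference pressure or concentration of each species to which a free energy refers. Changing that reference gives a 15.6 kcal/mol barrier above the reactant at its lowest located minimum, in free energy (harmonic, 1 M) at ωB97M-V/def2-TZVP//B3LYP-D3(BJ)/def2-SVP in the gas phase. Its partner with the other treatment is a 14.1 kcal/mol barrier above the reactant at its lowest located minimum, in free energy (low modes after Grimme, 1 M) at ωB97M-V/def2-TZVP//B3LYP-D3(BJ)/def2-SVP in the gas phase.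

Student: And where does the step lead?

Tutor: The step has a reaction energy that comes to -27.5 kcal/mol between the minima at the two ends of the path, in electronic energy at ωB97M-V/def2-TZVP//B3LYP-D3(BJ)/def2-SVP in the gas phase. The same path shows a reaction energy that comes to -21.8 kcal/mol between the minima at the two ends of the path, in electronic energy at B3LYP-D3(BJ)/def2-SVP in the gas phase.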